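`C[N-:9][N+:6]#[C:5]c1ccc(F)cc1.N#C[C:7]#[CH:1]`

The forecaster's first thought on seeing the structures was that the three-atom unit C5, N6, N9 would add across the triple bond C7-C1 in one go and close a five-membered ring. Just reading the drawings: C5 carries the fluorophenyl ring, N9 carries the methyl group and the formal negative charge, N6 the formal positive charge. On the other molecule C7 carries the cyano group and C1 carries only a hydrogen. In the product C5-C7 is a new bond and N9-C1 is a new bond.

The reasoning toward the barrier, for my own later use. The forecaster reasoned that the three-atom unit is a reactive species and that the cyano group should pull down the empty orbital of the alkyne. It expected the aryl group on C5, next to the cyano group on C7, to push the barrier up somewhat, yet it still expected the activation to stay low.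

Toward the geometry. The forecaster thought that C1 would be the electrophilic end of the alkyne and that N9 would be the nucleophilic end of the other molecule. It therefore guessed a shorter N9-C1 distance than C5-C7 distance at the saddle point. The forecaster expected a strongly energy-releasing reaction, so the saddle point should come early, with both new bonds still long.

Now the calculation. Names to keep straight: partner A is `C[N-:9][N+:6]#[C:5]c1ccc(F)cc1`, which bears C5, N6 and N9, and partner B is `[CH:1]#[C:7]C#N`, which bears C1 and C7. On the course of the reaction, the path has a single stage, and the saddle point has a single imaginary frequency of 283i cm-1.

Geometry comes next. The optimised saddle point shows a C5-C7 distance of 2.59 Å at the transition state. The forecast of 2.45 Å for C5-C7 was 0.14 Å too short, which counts as a hit. For scale, the same contact ends as a C5-C7 distance of 1.44 Å at the product end of the path. The other contact appears as an N9-C1 distance of 2.19 Å at the transition state. On that length, the forecast of 2.20 Å for N9-C1 was 0.01 Å too long, which counts as a hit. It finishes as an N9-C1 distance of 1.35 Å at the product end of the path.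

How far have the bonds come at that point? A convention to note: by bond order is meant the Wiberg bond order in the IAO basis, by charge the IAO charge, at B3LYP-D3(BJ)/def2-SVP. Counted that way, C5-C7 has made 10% of its change in bond order at the transition state, and N9-C1 has made 18% of its change in bond order. As a mean, the two forming bonds have made 14% of their change in bond order on average. The bonds that were already there show a bond order of 2.09 for C5-N6 and a bond order of 2.49 for C7-C1. Where the saddle point sits on the path: the blind forecast that the transition state would be early holds: the transition state is early.

The orbitals, noted for the record: the gap from the HOMO of partner A to the LUMO of partner B at B3LYP-D3(BJ)/def2-SVP, 4.2 eV, is smaller than the gap from the HOMO of partner B to the LUMO of partner A at B3LYP-D3(BJ)/def2-SVP, 7.1 eV.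

Energies at the end. Convention, said once: unless something else is named, an energy here is an electronic energy at ωB97M-V/def2-TZVP on geometries from B3LYP-D3(BJ)/def2-SVP in the gas phase, and a barrier is counted from the separated molecules. For the whole step the computed value is a reaction energy of -119.6 kcal/mol in electronic energy between the separate, relaxed molecules of the two sides at ωB97M-V/def2-TZVP//B3LYP-D3(BJ)/def2-SVP in the gas phase. The geometry level itself yields a barrier in electronic energy above the separated molecules at B3LYP-D3(BJ)/def2-SVP in the gas phase that comes to -2.7 kcal/mol. A second functional has a barrier in electronic energy above the separated molecules at M06-2X/def2-TZVP//B3LYP-D3(BJ)/def2-SVP in the gas phase that comes to 2.0 kcal/mol. With a continuum around the molecules, going from the gas phase to a conductor-like polarizable continuum model of acetonitrile at B3LYP-D3(BJ)/def2-SVP, in electronic energy, raises the barrier, counted from the separated molecules, by 1.2 kcal/mol. The reference value for these notes is a barrier in electronic energy above the separated molecules at ωB97M-V/def2-TZVP//B3LYP-D3(BJ)/def2-SVP in the gas phase that comes to 1.0 kcal/mol. The blind forecast of 12.0 kcal/mol for the barrier in electronic energy above the separated molecules at ωB97M-V/def2-TZVP//B3LYP-D3(BJ)/def2-SVP in the gas phase was 11.0 kcal/mol too high.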